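The forecaster thought at once of a bimolecular elimination on seeing `[F-:7].C[C@H:8]([CH3:3])[F:4]>>[FH:7].C[CH:8]=[CH2:3].[F-:4]`. What do the drawn structures alone settle? A free fluoride ion, F7, meets a secondary alkyl fluoride. F7-H3 forms, H3-C3 breaks, C8-F4 breaks, and propene is left beside a new fluoride ion. To fix the names: partner A is `[F-]`, which bears F7, and partner B is `C[CH:8]([CH3:3])[F:4]`, which bears H3, C3, F4 and C8.

What did the forecaster make of base and leaving group? The forecaster reasoned that fluoride would leave reluctantly from a strong carbon-fluorine bond. It reasoned that fluoride in this medium would be a hard, strong base. The forecaster therefore expected the new bond to hydrogen to be short at the saddle point, and it expected the bond to the leaving fluoride to be stretched only moderately. For the barrier, the forecaster argued that breaking a strong bond would cost energy, and that the continuum would steady the charges in part. On the position of the saddle point, the forecaster concluded that it would be central.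

What has to be known first? The geometry of the saddle point. The shape is anti, and the calculation gives an angle H3-C3-C8-F4 of -174° at the transition state and an angle F7-H3-C3 of 175° at the transition state. How long is the new bond to hydrogen there? The calculation gives F7-H3 measuring 1.13 Å at the transition state, against F7-H3 measuring 0.95 Å at the product end of the path. On this length: the blind forecast of 1.15 Å for F7-H3 at the transition state is 0.02 Å longer than the calculated value and counts as a hit. The bond being given up by the hydrogen comes next, and the calculation gives H3-C3 measuring 1.10 Å at the reactant end of the path and H3-C3 measuring 1.46 Å at the transition state. And the leaving group? The calculation puts C8-F4 measuring 1.44 Å at the reactant end of the path and C8-F4 measuring 1.94 Å at the transition state. On this length: the forecast of 1.85 Å for C8-F4 is 0.09 Å shorter than the calculated value and counts as a hit.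

Is this stationary point the right one? It has a single imaginary frequency of 799i cm-1. As for the motion in it, of the stretching of the three forming and breaking bonds in the imaginary mode, H3-C3 makes up 53%, and of the stretching of the three forming and breaking bonds in the imaginary mode, C8-F4 makes up 3%.

Lengths alone do not settle how much bonding remains, and that needs a definition: the charges are IAO charges and the bond orders are of Wiberg's kind, in the IAO basis, at B3LYP-D3(BJ)/ma-def2-SVP (with p functions on hydrogen). With it the calculation gives a bond order of 0.42 for F7-H3 at the transition state, a bond order of 0.39 for H3-C3 and a bond order of 0.31 for C8-F4. For the carbon-carbon bond it gives a bond order of 1.43 for C3-C8. Where has the charge gone? The calculation finds -0.40 e on F4 at the reactant end of the path and -0.75 e on F4 at the transition state. Over the whole fragment, partner A has given up 0.34 e of charge at the transition state. How far along is the change as a whole? By the calculation, on average the three forming and breaking bonds stand at 61% of their change in bond order at the transition state. On the position of the saddle point: the blind forecast that the transition state would be central does not hold: the transition state is late.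

How high is the climb, and counted from where? The convention comes before any value: barriers are counted from the complex of the two partners; the geometries were optimised in that medium too; unless something else is named they are given in electronic energy, in a conductor-like polarizable continuum model of acetonitrile, at ωB97M-V/def2-TZVP//B3LYP-D3(BJ)/ma-def2-SVP (with p functions on hydrogen). Which partner pays for reaching the saddle-point geometry? By the calculation, the electronic distortion energy of partner A at B3LYP-D3(BJ)/ma-def2-SVP (with p functions on hydrogen) in a conductor-like polarizable continuum model of acetonitrile, 0.0 kcal/mol, is smaller than that of partner B, 49.8 kcal/mol. Against that cost the calculation sets an electronic interaction energy of -23.0 kcal/mol between the two distorted partners at the transition state at B3LYP-D3(BJ)/ma-def2-SVP (with p functions on hydrogen) in a conductor-like polarizable continuum model of acetonitrile. The ends of the path are separated by a 15.0 kcal/mol reaction energy in electronic energy between the minima at the two ends of the path at ωB97M-V/def2-TZVP//B3LYP-D3(BJ)/ma-def2-SVP (with p functions on hydrogen) in a conductor-like polarizable continuum model of acetonitrile. How much depends on the functional? One answer from the calculation is a barrier in electronic energy above the complex of the two partners at B3LYP-D3(BJ)/def2-TZVP//B3LYP-D3(BJ)/ma-def2-SVP (with p functions on hydrogen) in a conductor-like polarizable continuum model of acetonitrile that comes to 24.8 kcal/mol. Another is a barrier in electronic energy above the complex of the two partners at ωB97X-D/def2-TZVP//B3LYP-D3(BJ)/ma-def2-SVP (with p functions on hydrogen) in a conductor-like polarizable continuum model of acetonitrile that comes to 29.4 kcal/mol. The value to be judged is a barrier in electronic energy above the complex of the two partners at ωB97M-V/def2-TZVP//B3LYP-D3(BJ)/ma-def2-SVP (with p functions on hydrogen) in a conductor-like polarizable continuum model of acetonitrile that comes to 28.7 kcal/mol. On the barrier: the blind forecast of 22.0 kcal/mol for the barrier in electronic energy above the complex of the two partners at ωB97M-V/def2-TZVP//B3LYP-D3(BJ)/ma-def2-SVP (with p functions on hydrogen) in a conductor-like polarizable continuum model of acetonitrile lies 6.7 kcal/mol under the calculated value.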